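`C/[C:9](=[N:6]\O)[C@H:2](O)[CH:4]=O`

Two bonds carry this step. C4-N6 forms and C2-C4 breaks. I write the change out in full: `C/[C:9](=[N:6]\O)[C@H:2](O)[CH:4]=O>>C/[C:9]([N:6](O)[CH:4]=O)=[CH:2]/O`.

I start with `C/[C:9](=[N:6]\O)[C@H:2](O)[CH:4]=O`. C2 bears a hydroxyl group and the formyl carbon C4. Its other neighbour is C9, which carries a methyl group and is double-bonded to N6. N6 bears a hydroxyl group of its own. The formyl group has to leave C2 and land on N6. That is a shift across the chain C2, C9, N6.

What goes along with it? C9-N6 drops to a single bond. C2-C9 rises to a double bond. I check this against `C/[C:9]([N:6](O)[CH:4]=O)=[CH:2]/O`. N6 now holds the formyl group, its hydroxyl group and C9. C2 keeps its hydroxyl group and is now an alkene carbon. The bookkeeping closes.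

Now the saddle point. C4 is leaving C2 and reaching for N6, and C9 links these two. The reacting atoms C2, C4, N6 and C9 form a ring of four atoms at the saddle point. The saddle point and the minima on both sides were optimised at B3LYP-D3(BJ)/def2-SVP. Every other level is a single point on those geometries.

My questions are these. How high is the barrier for this formyl shift? How far does that number differ from one level to the next?

I need a convention before any energy: energies are given in electronic energy at B3LYP-D3(BJ)/def2-SVP in the gas phase, unless something else is named, and a barrier is counted from the minimum at the reactant end of the path.

I take the shifts before the barriers. I begin with the level that has the same basis set as the geometry's own: set against B3LYP-D3(BJ)/def2-SVP, B3LYP/def2-SVP//B3LYP-D3(BJ)/def2-SVP moves the barrier, counted from the minimum at the reactant end of the path, by 0.2 kcal/mol, which counts as about the same, both in electronic energy in the gas phase. Then comes the level with the other name and the other basis set: set against B3LYP-D3(BJ)/def2-SVP, M06-2X/def2-TZVP//B3LYP-D3(BJ)/def2-SVP raises the barrier, counted from the minimum at the reactant end of the path, by 2.9 kcal/mol, both in electronic energy in the gas phase.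

Now the barriers themselves, in the same order: with the saddle point and the minima on both sides kept as optimised at B3LYP-D3(BJ)/def2-SVP, the barrier in electronic energy above the minimum at the reactant end of the path in the gas phase comes to 46.8 kcal/mol at B3LYP-D3(BJ)/def2-SVP, 47.0 kcal/mol at B3LYP/def2-SVP and 49.8 kcal/mol at M06-2X/def2-TZVP.

The reaction energies get a paragraph of their own. For the geometry's own level the calculation finds a reaction energy of -4.4 kcal/mol in electronic energy between the minima at the two ends of the path at B3LYP-D3(BJ)/def2-SVP in the gas phase. The next level yields a reaction energy of -4.1 kcal/mol in electronic energy between the minima at the two ends of the path at B3LYP/def2-SVP//B3LYP-D3(BJ)/def2-SVP in the gas phase. The remaining single points come to a reaction energy of -2.0 kcal/mol in electronic energy between the minima at the two ends of the path at M06-2X/def2-TZVP//B3LYP-D3(BJ)/def2-SVP in the gas phase.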